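The forecaster could see the two drawn molecules, the bonds that change, the level of theory, the medium and what was being asked. It could see no number from the calculation: no energy, no length, no bond order, no charge. Drawn out, the step is `Cl[C:1]([CH:3]=[CH2:8])=[CH2:2].Brc1ccc(C[CH:6]=[O:5])cc1>>Cl[C:1]1=[CH:3][CH2:8][O:5][C@H:6](Cc2ccc(Br)cc2)[CH2:2]1`.

As drawn, from left to right, this step is a hetero-Diels-Alder reaction of a diene with a heterodienophile.

Partner A is `[CH2:8]=[CH:3][C:1](=[CH2:2])Cl`, which bears C1, C2, C3 and C8, and partner B is `[O:5]=[CH:6]Cc1ccc(Br)cc1`, which bears O5 and C6.

Start with the left side, the way a chemist reads any scheme. In partner A, C1 carries the chlorine and is double-bonded to the methylene end C2. C1 is also joined to C3, and C3 is double-bonded to the other methylene end, C8. In partner B, the aldehyde carbon C6 is double-bonded to O5, and a methylene group links C6 to a benzene ring bearing bromine. Now the right side. C2-C6 forms and C8-O5 forms, so a six-membered ring closes, with five carbons and one oxygen in it. C1 keeps its chlorine, C1-C3 rises to a double bond, and C2-C1, C3-C8 and C6-O5 each drop to a single bond. Nothing has to leave, since every atom of both partners ends up in the product.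

How hard should this be? The forecaster judged that the aldehyde would be a poor partner for the diene. It reasoned that no acid or strongly withdrawing group stood by to help the carbonyl, and that the chlorine on C1 would be a weak electronic nudge. The forecaster concluded that the step should be sluggish, and it attached a figure for the barrier to that view.

The two new bonds were expected to differ. The forecaster reasoned that C6 would be the electrophilic end of the aldehyde. It argued that C2 would be the nucleophilic end of the diene, since the lone pairs of the chlorine should feed electron density to that carbon. The forecaster concluded that C2-C6 should be well on its way at the transition state, and it expected C8-O5 to lag, with the lone pairs of the oxygen held back. Each of these two bonds got a guessed length of its own. For the overall look, the forecaster pictured a defined ring with bond formation incomplete and the diene partly flattened. It concluded that the transition state should be central.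

Now the calculation. Unless something else is named, an energy here is an enthalpy at PBE0-D3(BJ)/def2-SVP on geometries from B3LYP-D3(BJ)/def2-SVP in the gas phase and a barrier is counted from the separated molecules.

The climb comes out as a barrier that comes to 16.6 kcal/mol above the separated molecules, in enthalpy at PBE0-D3(BJ)/def2-SVP//B3LYP-D3(BJ)/def2-SVP in the gas phase. The blind forecast of 30.0 kcal/mol for the barrier in enthalpy above the separated molecules at PBE0-D3(BJ)/def2-SVP//B3LYP-D3(BJ)/def2-SVP in the gas phase turned out 13.4 kcal/mol too high. The whole step comes with a reaction energy that comes to -33.9 kcal/mol between the separate, relaxed molecules of the two sides, in enthalpy at PBE0-D3(BJ)/def2-SVP//B3LYP-D3(BJ)/def2-SVP in the gas phase.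

Next, the geometry of the saddle point. The optimised structure has C2-C6 measuring 2.03 Å at the transition state. The forecast of 2.05 Å for C2-C6 turned out 0.02 Å too long, which counts as a hit. On the carbon-oxygen side, the same structure has C8-O5 measuring 2.07 Å. The forecast of 2.40 Å for C8-O5 turned out 0.33 Å too long. The path ends with C2-C6 measuring 1.53 Å at the product end of the path and C8-O5 measuring 1.41 Å.

For the orbitals of the two partners, the gap from the HOMO of partner B to the LUMO of partner A at B3LYP-D3(BJ)/def2-SVP, 5.4 eV, is smaller than the gap from the HOMO of partner A to the LUMO of partner B at B3LYP-D3(BJ)/def2-SVP, 5.8 eV. The bond orders are of Wiberg's kind, in the IAO basis and the charges are IAO charges, at B3LYP-D3(BJ)/def2-SVP. In the charge count, partner A has given up 0.21 e of charge at the transition state, and partner B has taken up 0.21 e of charge at the transition state.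

The transition state has a single imaginary frequency of 555i cm-1, and of the stretching of the two forming bonds in the imaginary mode, C2-C6 makes up 68%. Along the path the bonds change in one stage.

How far have the bonds come at that point? The two new links stand at a C2-C6 bond order of 0.48 at the transition state and a C8-O5 bond order of 0.33. The bonds of the diene stand at a C1-C3 bond order of 1.37, a C2-C1 bond order of 1.39 and a C3-C8 bond order of 1.50. The carbonyl has a C6-O5 bond order of 1.45. C2-C6 has covered 49% of the way to its product bond order, and C8-O5 has covered 34% of the way to its product bond order. The two forming bonds have made 41% of their change in bond order on average. The blind forecast that the transition state would be central holds: this is a central transition state. For steps of this kind the more reliable ωB97M-V/def2-TZVP puts the barrier about 8 kcal/mol higher than PBE0-D3(BJ)/def2-SVP does. For steps of this kind ωB97M-V/def2-TZVP puts the reaction energy about 7 kcal/mol higher than PBE0-D3(BJ)/def2-SVP does, which would make it about -27 kcal/mol in enthalpy for this step.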